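`C[N+:2](=[CH2:4])[CH2-:9].C/[CH:1]=[CH:7]\CC#N`

Let us start with the ring of five reacting atoms, N2, C4, C1, C7 and C9, where the bonds change. On the board we write the whole reaction: `C[N+:2](=[CH2:4])[CH2-:9].C/[CH:1]=[CH:7]\CC#N>>C[N:2]1[CH2:4][C@H:1](C)[C@H:7](CC#N)[CH2:9]1`. Two molecules come in. The dipole is `C[N+:2](=[CH2:4])[CH2-:9]`: N2 carries a methyl group and a formal plus charge, it is double-bonded to the methylene carbon C4, and it is single-bonded to C9, a methylene end with a formal minus charge. The alkene is `C/[CH:1]=[CH:7]\CC#N`: C1 bears a methyl group, C7 bears a cyanomethyl group, and the two groups stand cis across the double bond as drawn.

Now we read across the arrow to `C[N:2]1[CH2:4][C@H:1](C)[C@H:7](CC#N)[CH2:9]1`. The drawing shows a ring of five atoms and carries no formal charge. C4 has a new bond to C1, and C9 has a new bond to C7. C4-N2 drops to a single bond. C1-C7 drops to a single bond.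

Here is our fork. Both paths make these same two bonds and end in the same drawn product. What tells them apart is a name, endo for one and exo for the other, and the methyl group on C1 is the reference group for that name. So the questions on the board concern the two transition states. How far has each new bond come on each path? Do the two new bonds keep pace with each other? How high does each path come, counted from one common zero?

We need a yardstick for the new bonds, and here the charges are IAO charges and the bond orders are of Wiberg's kind, in the IAO basis, at B3LYP-D3(BJ)/def2-SVP. Let us take the endo path. C4-C1 stands at 24% of its change in bond order at the endo transition state. And its partner bond? C4-C1 and C9-C7 are about equally far along at the endo transition state.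

We put the same two questions to the exo path. C4-C1 stands at 19% of its change in bond order at the exo transition state, and at the exo transition state, C4-C1 and C9-C7 are about equally far along. Where do these two structures stand on the way from the reactants to the product? The transition state is early in both paths.

Now we turn to the energies, starting from the two separated molecules on the left of the arrow. Energies are given in electronic energy at ωB97M-V/def2-TZVP//B3LYP-D3(BJ)/def2-SVP in the gas phase and a barrier is counted from the separated molecules, unless something else is named. For our two transition states, the barrier in electronic energy above the separated molecules at ωB97M-V/def2-TZVP//B3LYP-D3(BJ)/def2-SVP in the gas phase on the exo path, -1.6 kcal/mol, and that on the endo path, -1.0 kcal/mol, are about the same. Set side by side, the barrier in electronic energy above the separated molecules at ωB97M-V/def2-TZVP//B3LYP-D3(BJ)/def2-SVP in the gas phase of the endo path and that of the exo path lie 0.6 kcal/mol apart, which counts as about the same. On the fork itself, the exo path and the endo path lie too close to name a winner.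

What can we say of the two structures at their saddle points? The two paths are about the same in the share of its change in bond order that C9-C7 has made, the charge on C4, the charge on C9, the charge on C1 and the charge on C7, all at the transition state. And what of the far end of the arrow, where the two paths meet in one drawn product? The reaction energy in electronic energy between the separate, relaxed molecules of the two sides at ωB97M-V/def2-TZVP//B3LYP-D3(BJ)/def2-SVP in the gas phase on the exo path, -74.7 kcal/mol, and that on the endo path, -74.7 kcal/mol, are about the same. We close the board with a second pair of barriers for the reader to set beside the first: the barrier in electronic energy above the separated molecules at B3LYP-D3(BJ)/def2-SVP in the gas phase on the exo path, -4.7 kcal/mol, and that on the endo path, -5.2 kcal/mol, are about the same.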